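The (trimethylsilyl)methyl member: `C[Si](C)(C)C[C:5]1=[CH:2][C@H:1](C)[O:4]1>>C[Si](C)(C)C[C:5](/[CH:2]=[CH:1]/C)=[O:4]`. The cyclopropyl member: `C[C@@H:1]1[CH:2]=[C:5](C2CC2)[O:4]1>>C/[CH:1]=[CH:2]/[C:5](C1CC1)=[O:4]`. Taken from left to right as drawn, the one reaction is a four-electron ring opening of a 2H-oxete and so is the other.

One group separates the two structures: where the (trimethylsilyl)methyl member carries a (trimethylsilyl)methyl group on C5, the cyclopropyl member carries a cyclopropyl group. On the left-hand side of each reaction stands a four-membered ring of C1, C2, C5 and O4, in which O4 bridges C1 and C5, C2 and C5 share a double bond, and C1 bears a methyl group. On the right-hand side of each stands an open-chain ketone with a trans carbon-carbon double bond next to its carbonyl group. The two members share the same changes of bonding. O4-C1 breaks, and the ring is lost. C5-C2 drops to a single bond, C2-C1 rises to a double bond, and O4-C5 rises to a double bond, which makes O4 the ketone oxygen and C5 its carbonyl carbon. The changed group is bonded directly to C5 on both sides: it sits on an atom whose bonds change, and next to C2 and O4.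

Lower means further towards the negative; at 1.0 kcal/mol or less apart, two reaction energies are too close to call; both reaction energies are defined alike: the difference between the reactant and the product, each at its lowest located minimum, with the left-hand side subtracted; only the medium changes; the reaction energies stay electronic and at B3LYP-D3(BJ)/def2-SVP; structures are not part of the comparison: reactants and products are the gas-phase ones in both media. The reaction energies in the gas phase are -28.2 kcal/mol (the (trimethylsilyl)methyl member) and -29.4 kcal/mol (the cyclopropyl member): the cyclopropyl member is lower in reaction energy by 1.2 kcal/mol. The (trimethylsilyl)methyl member's reaction energy in a conductor-like polarizable continuum model of acetonitrile amounts to -30.3 kcal/mol, the cyclopropyl member's to -31.1 kcal/mol: too close to call, the difference being 0.8 kcal/mol. The cyclopropyl member's reaction energy less the (trimethylsilyl)methyl member's equals the energy of an exchange on paper, in which the cyclopropyl member's reaction runs forwards and the (trimethylsilyl)methyl member's backwards. On going from the gas phase to the conductor-like model of acetonitrile the reaction energy of the (trimethylsilyl)methyl member shifts by -2.1 kcal/mol, the one of the cyclopropyl member by -1.7 kcal/mol; the difference was -1.2 kcal/mol and becomes -0.8 kcal/mol: a change of 0.4 kcal/mol. The count for this class covers 368 pairs built from 264 reactions: 0.6 kcal/mol is the median size of a difference's change, 1.0 kcal/mol that of a reaction energy's shift; in eight pairs out of ten the change is 1.1 kcal/mol or less; a lower member is named in the gas phase in 303 pairs; in the conductor-like model of acetonitrile that member stays lower in 289, gives way in none, and the call is too close in 14; this pair was itself counted. In the case of one more pair from this class, no correction is applied: the difference in the gas phase is taken over in the conductor-like model of acetonitrile, and eight times out of ten that misses by 1.1 kcal/mol or less; the lower member stays the lower in 289 of 303 pairs that can be ranked; one reaction energy alone shifts by 1.0 kcal/mol in the median, more than the 0.6 kcal/mol of a difference but short of double; the counts compare one setting with the other and give no verdict on the continuum model. This pair's own difference changes by 0.4 kcal/mol between the two settings, within the rule's 1.1 kcal/mol; and a ranking is possible in the gas phase (the cyclopropyl member lower) but not in the conductor-like model of acetonitrile.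

How often such an estimate holds was counted on some computed cases of the class; for further cases it may hold less often.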